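What happens to the bonds of this small ring in this step, and how high is its barrier?

Start from the drawing: `COC(C[C:6]1([O:7]C(C)C)[N:2]=[N:5]1)OC>>COC(C[C:6][O:7]C(C)C)OC.[N:2]#[N:5]`. On the left, C6 bears an isopropoxy group through O7 and a methylene group, and that methylene group leads on to a carbon carrying two methoxy groups. As drawn, from left to right, this step is a loss of dinitrogen from a diazirine to a carbene.

The ring of the diazirine has three atoms. It is closed by C6 and the two nitrogens, N2 and N5, which share a double bond. Both ring bonds of C6 go to nitrogen, and these are the bonds that change at this carbon: C6-N2 breaks and C6-N5 breaks, two bonds in the same step. The pair N2 and N5 leaves as `[N:2]#[N:5]`, and N2-N5 rises to a triple bond. The carbene `COC(C[C:6][O:7]C(C)C)OC` has an open chain where the ring stood, and its C6 now bears two bonds, one to O7 and one to the methylene carbon.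

In this class one molecule passes through the saddle point; level, geometries and harmonic frequencies: B3LYP-D3(BJ)/def2-SVP, gas phase; both barriers count from the reactant at its lowest located minimum. Zero-point energy is what a molecule's vibrations keep at absolute zero; a barrier takes in its change from starting point to saddle point. This step's barrier goes from 26.2 kcal/mol in electronic energy to 24.4 kcal/mol with zero-point energy: by -1.8 kcal/mol. 106 of this class's steps give a median correction of -2.2 kcal/mol; their middle four fifths span -2.4 kcal/mol to -1.7 kcal/mol; the step told here lies inside that range. Once 2.2 kcal/mol was taken off, the electronic barrier came within the margin, 0.5 kcal/mol, of the barrier with zero-point energy in at least four of five counted steps; estimate a further step likewise. 26.2 kcal/mol less 2.2 kcal/mol leaves 24.0 kcal/mol; computed: 24.4 kcal/mol; the gap, 0.4 kcal/mol, lies inside the margin.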